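`c1(Nc2cc(ccn2)-c2cccnc2)c(ccc(C(N(c2[c:2]c(cc(C(F)(F)F)c2)-c2ccnn2C)C[CH:3]=[CH2:8])=O)c1)C`

We begin with two bonds, C8-C2 and C8-C3, in the reaction as drawn: `c1(Nc2cc(ccn2)-c2cccnc2)c(ccc(C(N(c2[c:2]c(cc(C(F)(F)F)c2)-c2ccnn2C)C[CH:3]=[CH2:8])=O)c1)C>>FC(F)(c1cc2N(C(c3ccc(c(c3)Nc3nccc(-c4cccnc4)c3)C)=O)C[CH:3][CH2:8][c:2]2c(-c2ccnn2C)c1)F`. C8-C2 is the new bond, and C8-C3 turns into a single bond. As drawn, no bond breaks. What happens here is a closure of a six-membered ring by an aryl radical on an allyl group.

Let us look at what stands around these atoms. On the left, C2 is the ring carbon drawn with the unpaired electron. One neighbour of C2 carries the amide nitrogen, the other carries the methylpyrazole ring, and the trifluoromethyl group stands para to C2. The amide nitrogen also carries the allyl group: a methylene, then C3 with one hydrogen, then C8, the methylene end. On the right, C2 and C8 are bonded, and the unpaired electron is drawn on C3, which stands in the new ring between C8 and the former allyl methylene.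

Two questions are open on the board. How far apart are C8 and C2 in the transition state? And how far has C8-C3 stretched from its length in the reactant? Let us set the pictures side by side. We write down C8-C3 measuring 1.32 Å at the start of the path. Beside it go C8-C2 measuring 2.34 Å at the saddle point and C8-C3 measuring 1.34 Å at the saddle point. Beside those go C8-C2 measuring 1.51 Å at the end of the path and C8-C3 measuring 1.49 Å at the product end.

That leaves the energy. How high does the barrier lie, and where does the step finish? Before any energy we fix the setting: gas-phase free energy (1 atm, 298 K, Grimme's treatment of low modes), with barriers counted from the reactant-side minimum. The neural network potential OrbMol v2 supplied coordinates and energies. The calculation yields a barrier of 5.2 kcal/mol. The step comes out with a -38.0 kcal/mol reaction energy, from start to end of the path. A single initial conformer underlies the barrier. The potential was fitted to ωB97M-V in def2-TZVPD.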